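Start with the drawing: `CS(=O)(=O)[N:5]=[N+:1]=[N-:6].C1COC([C:8]#[CH:4])O1>>CS(=O)(=O)[n:5]1[n:1][n:6][c:8](C2OCCO2)[cH:4]1`. Partner A is `CS(=O)(=O)[N:5]=[N+:1]=[N-:6]`, which bears N1, N5 and N6, and partner B is `[CH:4]#[C:8]C1OCCO1`, which bears C4 and C8. The azide is drawn as a chain of three nitrogens, with a formal plus charge on N1 and a formal minus charge on N6. A sulfonyl group carrying a methyl sits directly on N5, at one end of that chain. N6, at the other end, carries no substituent. In partner B, a triple bond joins C4 and C8. C4 bears only a hydrogen, and C8 bears a ring with two oxygens. That ring has five atoms as drawn.

The two sides of the arrow show what has to happen: N5-C4 forms and N6-C8 forms. In the product, `CS(=O)(=O)[n:5]1[cH:4][c:8](C2OCCO2)[n:6][n:1]1`, C4 keeps its hydrogen, C8 keeps its ring and the sulfonyl group stays on N5. As drawn, from left to right, this step is a 1,3-dipolar cycloaddition of an azide to an alkyne.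

A drawing leaves several things open. Do the two new bonds close in one go, or does one run ahead? Does the nitrogen with the sulfonyl group behave differently from the bare end? Which partner gives electrons? How far along the way is the saddle point, and how high does it stand?

Geometry comes first. The optimised saddle point has N5-C4 at 2.19 Å and N6-C8 at 2.17 Å at the transition state. The product has N5-C4 at 1.36 Å at the product end of the path and N6-C8 at 1.37 Å. Bond orders give a second ruler. Charges are IAO charges and bond orders are Wiberg bond orders in the IAO basis, at B3LYP-D3(BJ)/def2-SVP. The saddle point carries an N5-C4 bond order of 0.28 at the transition state and an N6-C8 bond order of 0.30. N6-C8 and N5-C4 are about equally far along at the transition state. The two forming bonds have made 22% of their change in bond order on average at the transition state, and the transition state is early. Over the whole path, along the path N6-C8 and N5-C4 change together, and the path runs in one stage. The calculation also assigns a synchronicity of 0.99 at the transition state.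

What does the motion across the top look like? The saddle point has a single imaginary frequency of 415i cm-1. N5-C4 makes up 42% of the stretching of the two forming bonds in the imaginary mode, and N6-C8 makes up 58% of the stretching of the two forming bonds in the imaginary mode.

Now the electrons. Partner B has given up 0.05 e of charge at the transition state, and partner A has taken up 0.05 e of charge at the transition state.

What I want from any reaction is the height of the climb. The setting, unless another is named: electronic energy, ωB97M-V/def2-TZVP//B3LYP-D3(BJ)/def2-SVP, the gas phase, with a barrier measured from the complex of the two partners. The calculation gives a barrier that comes to 26.1 kcal/mol in electronic energy above the complex of the two partners at ωB97M-V/def2-TZVP//B3LYP-D3(BJ)/def2-SVP in the gas phase. Does a polar surrounding change the picture? Going from the gas phase to the SMD (solvation model based on density) continuum model of acetonitrile at B3LYP-D3(BJ)/def2-SVP, in electronic energy, lowers the barrier, counted from the complex of the two partners, by 1.5 kcal/mol. Last, where does the step end? It ends with a reaction energy of -61.3 kcal/mol in electronic energy between the minima at the two ends of the path at ωB97M-V/def2-TZVP//B3LYP-D3(BJ)/def2-SVP in the gas phase.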